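`CC(C)/[CH:5]=[S+:2]/[O-:1].c1cc([C:9]#[CH:6])co1`

The ring of atoms in which the bonds change runs C5, S2, O1, C6, C9 and back to C5, five atoms at the saddle point of the step `CC(C)/[CH:5]=[S+:2]/[O-:1].c1cc([C:9]#[CH:6])co1>>CC(C)[C@@H:5]1[S:2][O:1][CH:6]=[C:9]1c1ccoc1`. The partner on the left is `CC(C)/[CH:5]=[S+:2]/[O-:1]`, in which C5 is doubly bonded to S2 and S2 is bonded to O1, with a formal positive charge on S2 and a formal negative charge on O1. The partner on the right is `[CH:6]#[C:9]c1ccoc1`, in which C9 and C6 are joined by a triple bond. The step drawn here, read from left to right, is a 1,3-dipolar cycloaddition of a sulfine (a thiocarbonyl oxide) to an alkyne.

What the drawings establish is connectivity, and on that they are exact. The sulfine contributes three atoms to the new ring, namely C5, S2 and O1, and the alkyne contributes two, namely C9 and C6. Two bonds form: C5-C9 and O1-C6. No drawn connection between atoms is lost outright. C5-S2 drops to a single bond, and C9-C6 drops to a double bond. S2 and O1 stay joined, with a single line between them on both sides of the arrow, and the formal charges are absent from the drawn product. That product, `CC(C)[C@@H]1SOC=C1c1ccoc1`, is a neutral molecule with a five-membered ring in which sulfur and oxygen are neighbours and the two former alkyne carbons are joined by a double bond.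

The groups at the reacting atoms are few. C5 bears one hydrogen and an isopropyl group, attached through that group's central carbon, and it keeps both. In the product C5 is a stereocentre, bonded to hydrogen, the isopropyl group, S2 and C9. C9 bears a furan ring, attached through a ring carbon that is not itself bonded to the furan oxygen. C6 is the terminal alkyne carbon and bears one hydrogen, which it keeps. S2 and O1 bear no substituent. The pairing as drawn joins the isopropyl-bearing carbon of the sulfine to the furan-bearing carbon of the alkyne, and the sulfine oxygen to the hydrogen-bearing carbon, so the isopropyl-bearing and furan-bearing carbons are ring neighbours in the product.

At B3LYP-D3(BJ)/def2-SVP in the gas phase: electronic energies, counted from the complex of the two partners; a bond's progress is the share made of its change in Wiberg bond order between the path's two ends. 18.6 kcal/mol is the barrier, -58.8 kcal/mol the reaction energy. The saddle point has C5-C9 at 2.36 Å (bond order 0.28) and O1-C6 at 1.98 Å (bond order 0.39). 31%: so far, on the mean, the two forming bonds have come at the saddle point; over 405 steps of the class, computed alike, the median is 30%, and the middle eight tenths run from 28% to 31%: this step lies at the upper edge of that span, within a point of its end. Up to a reaction energy of -57.5 kcal/mol, their median, these steps make up the more downhill half, with saddle points at a median of 29%; the other half at 30%: within a point of each other: in this class the two halves do not part; this step is of the more downhill half. Three classes, computed alike and ordered by their median reaction energies, each with that median and, behind it, the median of how far the bonds have come at its saddle points: this step's class, 405 steps: -57.5 kcal/mol, 30%; a loss of carbon dioxide from a beta-lactone ([2+2] cycloreversion to an alkene), 142 steps: -14.7 kcal/mol, 59%; a four-electron ring opening of a 1-azetine, 284 steps: -6.2 kcal/mol, 46%. In this step's class the bonds have come within 2 points of the class's median in eight of ten or more of the steps: so much to allow for on a next step of the class. Oxidised sulfur needs a larger basis than def2-SVP. With the geometries unchanged, a better level, ωB97M-V/def2-TZVP, gives this step a barrier of 27.2 kcal/mol and a reaction energy of -47.9 kcal/mol. At ωB97M-V/def2-TZVP the median reaction energy for this step's class would be about -50 kcal/mol in place of -57.5 kcal/mol.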